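On seeing `C/[N+:6]([CH2-:4])=[CH:7]/[C:5](C)=O.[CH:8]#[CH:9]>>C[N:6]1[CH2:4][CH:9]=[CH:8][C@@H:7]1[C:5](C)=O`, the forecaster thought of the two unlike ends of the chain from C4 through N6 to C7. The step drawn here, read from left to right, is a 1,3-dipolar cycloaddition of an azomethine ylide to an alkyne. Partner A is `[CH2-:4]/[N+:6](C)=[CH:7]\[C:5](C)=O`, which bears C4, C5, N6 and C7, and partner B is `[CH:8]#[CH:9]`, which bears C8 and C9. As drawn, N6 carries a formal positive charge and a methyl group, C4 is a methylene end with a formal negative charge, and C7 bears an acetyl group. Two bonds form, C7-C8 and C4-C9, and they close a five-membered ring made of C4, N6, C7, C8 and C9. C8-C9 is drawn as a triple bond in partner B and as a double bond in the product, and N6-C7 goes from a double bond in partner A to a single bond.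

The forecaster reasoned that C4 would be the more nucleophilic end of partner A. It argued that the acetyl group on C7 would spread charge into the carbonyl and would make that end less reactive. It thought that the symmetric partner B would add no difference of its own. The forecaster concluded that C4-C9 should be the shorter forming bond at the transition state and that C7-C8 should trail it. The forecaster assumed that the ylide would be a high-lying and reactive partner. It reasoned that the triple bond should offer a low-lying pi system. The forecaster judged that the acetyl group should steady the ylide and should raise the barrier above that of the unsubstituted ylide. A large release of energy would be expected from the two new carbon-carbon bonds. The forecaster concluded that the transition state should be early, with long forming bonds and a geometry close to the separated partners.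

The geometry comes first. In the calculation the saddle point has C7-C8 measuring 2.52 Å at the transition state. The forecast of 2.50 Å for C7-C8 is 0.02 Å shorter than the calculated value and counts as a hit. The second forming bond appears as C4-C9 measuring 2.29 Å. The forecast of 2.20 Å for C4-C9 is 0.09 Å shorter than the calculated value and counts as a hit. C4-C9 at the transition state, 2.29 Å, is shorter than C7-C8, 2.52 Å. For comparison, the product end of the path has C7-C8 measuring 1.51 Å at the product end of the path and C4-C9 measuring 1.50 Å. The path runs in one stage.

How far have the bonds come at the saddle point? The bond orders are of Wiberg's kind, in the IAO basis and the charges are IAO charges, at B3LYP-D3(BJ)/def2-SVP. The two new contacts appear as C7-C8 with a bond order of 0.20 at the transition state and C4-C9 with a bond order of 0.29. Elsewhere among the reacting atoms, the same structure has C8-C9 with a bond order of 2.65, C7-C5 with a bond order of 1.16 and C4-N6 with a bond order of 1.38. C7-C8 stands at 19% of its change in bond order, and C4-C9 stands at 27% of its change in bond order. On average the two forming bonds stand at 23% of their change in bond order, and the two bonds show a synchronicity of 0.81 at the transition state. The blind forecast that the transition state would be early holds: the transition state is early.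

The frontier orbitals of the separated partners are the next thing to read. Partner A has the HOMO of partner A at -5.2 eV at B3LYP-D3(BJ)/def2-SVP and the LUMO of partner A at -1.3 eV at B3LYP-D3(BJ)/def2-SVP. Partner B has the HOMO of partner B at -8.0 eV at B3LYP-D3(BJ)/def2-SVP and the LUMO of partner B at 1.0 eV at B3LYP-D3(BJ)/def2-SVP. The gap from the HOMO of partner B to the LUMO of partner A at B3LYP-D3(BJ)/def2-SVP, 6.7 eV, is larger than the gap from the HOMO of partner A to the LUMO of partner B at B3LYP-D3(BJ)/def2-SVP, 6.2 eV.

The question of height now needs energies. Energies are given in electronic energy at ωB97M-V/def2-TZVP//B3LYP-D3(BJ)/def2-SVP in the gas phase and a barrier is counted from the separated molecules, unless something else is named. The cost of bringing the partners to their shapes at the saddle point, and the attraction between them there, can be set out term by term. The 8.8 kcal/mol of electronic energy to distort partner A, the 7.2 kcal/mol of electronic energy to distort partner B and the electronic interaction energy of -13.1 kcal/mol between them add up to the barrier of 2.9 kcal/mol in electronic energy above the separated molecules at B3LYP-D3(BJ)/def2-SVP in the gas phase. For the whole step, from the separated partners to the ring, the calculation has a reaction energy of -72.0 kcal/mol between the separate, relaxed molecules of the two sides, in electronic energy at ωB97M-V/def2-TZVP//B3LYP-D3(BJ)/def2-SVP in the gas phase. The height of the step itself remains, and here the calculation arrives at a barrier that comes to 5.9 kcal/mol above the separated molecules, in electronic energy at ωB97M-V/def2-TZVP//B3LYP-D3(BJ)/def2-SVP in the gas phase. The blind forecast of 13.0 kcal/mol for the barrier in electronic energy above the separated molecules at ωB97M-V/def2-TZVP//B3LYP-D3(BJ)/def2-SVP in the gas phase lies 7.1 kcal/mol over the calculated value.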